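Let us begin at the reactant end of the path, before any bond has started to change. You have two molecules, with nothing joined between them, and the whole step with its labels runs `C[C:1]#[N+:2][S-:6].C1CC[C:4](=[O:7])C1>>C[C:1]1=[N:2][S:6][C:4]2(CCCC2)[O:7]1`. The step drawn here, read from left to right, is a 1,3-dipolar cycloaddition of a nitrile sulfide to a carbonyl group.

What do you see on the left? The nitrile sulfide `C[C:1]#[N+:2][S-:6]` has a reacting chain of three atoms: C1, N2 and S6. C1 carries a methyl group and is triply bonded to N2. N2 has the formal plus charge, and its other neighbour is S6. S6 ends the chain, with the formal minus charge and no other group on it.

And the second molecule? `[O:7]=[C:4]1CCCC1` is cyclopentanone, a ring of five carbon atoms with one carbonyl group. Its carbonyl carbon is C4, double-bonded to O7. C4 bears no hydrogen: its two other neighbours are methylene groups of the ring. O7 is bonded to C4 alone.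

Now, what has to change between these atoms? Two bonds form. C1-O7 forms, and it joins the carbon that bears the methyl group to the carbonyl oxygen. S6-C4 forms, and it joins the end of the chain to the carbonyl carbon. You will find no bond that breaks in the drawing. Two bonds change their order instead: C1-N2 drops to a double bond, and O7-C4 drops to a single bond.

What stands at the far end of the path? The product is `C[C:1]1=[N:2][S:6][C:4]2(CCCC2)[O:7]1`, and you can walk round its new ring atom by atom: C1, N2, S6, C4, O7, and back to C1. That new ring has five atoms, and so does the carbon ring that came in with the ketone. C1 still carries its methyl group, now with a double bond to N2 and a single bond to O7. C4 carries S6 and O7 and still has its two methylene groups, so this one atom belongs to both rings. And the formal charges on N2 and S6? In the product as drawn, they are gone.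

At B3LYP-D3(BJ)/def2-SVP in the gas phase: electronic energies, counted from the complex of the two partners; a bond's progress is the share made of its change in Wiberg bond order between the path's two ends. The step has a barrier of 15.8 kcal/mol and a reaction energy of -18.2 kcal/mol. At the saddle point C1-O7 measures 1.90 Å (bond order 0.34) and S6-C4 measures 2.60 Å (bond order 0.35). At the saddle point the two forming bonds have come 36% of their way on the mean; its class, 56 steps computed alike, has a median of 32%, with eight of ten from 29% to 34%: this step lies over the upper end of that span. These steps split at their median reaction energy, -23.5 kcal/mol: the more downhill half has its saddle points at a median of 31%, the other half at 32%: within a point of each other: in this class the two halves do not part; this step is of the less downhill half. Three classes computed alike, in the order of their median reaction energies, each with that median and with the median of how far the bonds have come at its saddle points: 249 steps of the kind a 1,3-dipolar cycloaddition of a diazo compound to an alkyne: -44.3 kcal/mol, 26%; this step's own class, 56 steps: -23.5 kcal/mol, 32%; 50 steps of the kind a 1,2-shift of silicon from carbon to oxygen in an acylsilane: +32.5 kcal/mol, 56%. A next step of this step's class has 3 points to allow for around the class's median: eight of ten or more of its steps keep within that. This step's reaction energy is better taken from ωB97M-V/def2-TZVP, which on the same geometries gives -27.0 kcal/mol. At ωB97M-V/def2-TZVP the median reaction energy for this step's class would be about -36 kcal/mol in place of -23.5 kcal/mol.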